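Flanking groups first, starting with `[CH3:4][c:6]1cc[s:5][c:10]1-[c:1]1[cH:9]ncc([c:7]1[N:2]1[CH2:3]CC2(CC1)C(=O)NCC2)Cl`, compound P. Around C10-C1 of compound P, C7 bears a nitrogen substituent, C9 bears a hydrogen, C6 bears a methyl group and S5 is bare. Now `[n:12]1c2c(cccc2[n:17]([c:14]1-[c:11]1[cH:15]ncc(-c2cc(cc(c2)C#N)F)[c:13]1N1CC[C@@H]([CH2:16]1)N)C)C`, compound Q. Around C11-C14 of compound Q, N17 bears a methyl group, N12 is bare, C13 bears a nitrogen substituent and C15 bears a hydrogen. Alike at the axis: each one joins a pyridine ring to a five-membered ring, and the pyridine edges carry the same kinds of neighbour in both drawings. Different at the axis: the partner in compound P is a thiophene, attached at the carbon beside its sulfur, while the partner in compound Q is the imidazole part of a benzimidazole, attached at the carbon between its two nitrogens. The methyl group sits on a ring carbon in the first and on a ring nitrogen in the second. The nitrogen substituent is a piperidine carrying a spiro lactam in compound P and a pyrrolidine carrying an amino group in compound Q.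

Each shows the passage of two linked aromatic rings through a common plane. On the way through, each edge of one ring has to get past an edge of the other. Behind both geometries and energies stands OrbMol v2 (a neural network potential). Take the thiophene compound first, and watch its two edges separately. Going through the plane brings C6 of compound P past C9 and S5 past C7. At the saddle point the twist about C10-C1 of compound P comes to 0°; it is about 75° in the form it leaves and about 75° in the form it reaches. At the transition state the torsion angle C6-C10-C1-C7 of compound P comes to 180°. At the saddle point, where C6 of compound P meets C9, H4···H9 is down to 2.02 Å. Where S5 of compound P passes C7, the nearest approach is S5···N2 at 2.70 Å. C10-C1 of compound P stays at 1.48 Å throughout. A turn about C7-N2 of compound P comes with the motion. That bond ties the piperidine nitrogen to the pyridine ring.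

Now the benzimidazole compound. At the saddle point C13 of compound Q faces N12 and C15 faces N17. The angle between the two ring planes of compound Q moves from about 65° through 7° at the transition state to about 65°. On the edge where C13 of compound Q faces N12, the closest contact at the saddle point is H16···N12 at 2.20 Å. H16 sits on a pyrrolidine ring carbon, one bonded to the ring nitrogen on C13. The potential mimics ωB97M-V/def2-TZVPD. Energies next. Gas-phase electronic energy is meant, counted from the starting minimum. End minus start of compound P comes to 0.1 kcal/mol, and the two count as level. The step of compound Q ends 1.0 kcal/mol above its start. The tops of the two profiles give a barrier of 6.6 kcal/mol for compound P and a 12.6 kcal/mol barrier for compound Q. A single starting conformer stands behind each barrier. Which barrier sits higher, then? From compound P to compound Q the barrier goes up by 6.0 kcal/mol. Before reading that gap as an effect of the axis alone, look again at the drawings, with the lactam ring on one and the fluorinated cyanophenyl ring on the other. The molecules differ in more than the groups next to the axis. One last caveat goes into these notes. Each molecule has one located saddle point here, and others may exist.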